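Notes on one step, for later: `C[CH-:3]/[NH+:8]=[C:7](/N)[N:6](N)[CH2:4]C>>C[CH:3]([NH:8]/[C:7](N)=[N:6]/N)[CH2:4]C`.

The forecaster pictured an alkyl shift inside one molecule, with the lone pair on C3 attacking C4 as C4-N6 stretched. Here is what the drawing itself gives. C3 bears a formal negative charge and sits on N8, which bears a formal positive charge and is doubly bonded to C7. C7 also carries an amino group and N6. N6 carries a second amino group and the ethyl group, attached through C4. On the product side the ethyl group stands on C3 and neither formal charge remains. C3-C4 forms, C4-N6 breaks, C7-N8 drops to a single bond, and C7-N6 rises to a double bond. C3-N8 is drawn single on both sides.

Now the forecaster's road to a barrier. The forecaster reasoned that C4, a saturated primary carbon, would have to pass through a loosely bound arrangement shared between C3 and N6, and that this would be costly. The forecaster expected the cyclic arrangement to force a bent approach, which would add to that cost. Against this, the forecaster argued that the reactive carbanion and the positive charge on N8 and C7 should make N6 a good leaving group. The pair left behind on N6 was expected to feed into the pi system around C7. Out of these opposing considerations the forecaster concluded that one figure for the barrier could be named.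

For the geometry, the forecaster expected both partial bonds at C4 to be long, with C3-C4 a little longer than C4-N6. The forecaster reasoned that alkyl shifts of this kind should be fairly symmetric, and that the transition state would be central.

Over to the calculation. The saddle point is a true one, with a single imaginary frequency of 421i cm-1.

Take the bond that breaks. The optimised structures have C4-N6 at 1.46 Å at the reactant end of the path and C4-N6 at 2.08 Å at the transition state. The forecast of 2.05 Å for C4-N6 came out 0.03 Å too short, which counts as a hit.

Then the bond that forms, where the calculation has C3-C4 at 1.54 Å at the product end of the path and C3-C4 at 2.64 Å at the transition state. The forecast of 2.25 Å for C3-C4 came out 0.39 Å too short.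

Lengths alone leave out the electrons, so on to those. Charges are IAO charges and bond orders are Wiberg bond orders in the IAO basis, at B3LYP-D3(BJ)/def2-SVP. The two bonds at the migrating carbon carry a bond order of 0.34 for C3-C4 at the transition state and a bond order of 0.46 for C4-N6. Two of the bonds in the chain between them carry a bond order of 1.21 for C3-N8 and a bond order of 1.37 for C7-N6.

How far have the bonds come? C3-C4 stands at 33% of its change in bond order, and C4-N6 stands at 54% of its change in bond order. The two forming and breaking bonds have made 43% of their change in bond order on average. The blind forecast that the transition state would be central holds: the transition state is central. At the transition state, C3-C4 is less advanced than C4-N6.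

What about the motion across the saddle point? C3-C4 makes up 33% of the stretching of the two forming and breaking bonds in the imaginary mode, and C4-N6 makes up 67% of the stretching of the two forming and breaking bonds in the imaginary mode.

Now the charges, each atom with its two ends of the comparison. The carbon drawn with the negative charge has -0.22 e on C3 at the reactant end of the path and -0.17 e on C3 at the transition state. The migrating carbon has -0.12 e on C4 at the reactant end of the path and -0.23 e on C4 at the transition state. The nitrogen it leaves has -0.14 e on N6 at the reactant end of the path and -0.19 e on N6 at the transition state.

What remains is the shape of the path and the energies. The path has a single stage. Barriers are counted from the minimum at the reactant end of the path; unless something else is named they are given in electronic energy, in the gas phase, at ωB97M-V/def2-TZVP//B3LYP-D3(BJ)/def2-SVP. Across the whole step the calculation places a reaction energy in electronic energy between the minima at the two ends of the path at ωB97M-V/def2-TZVP//B3LYP-D3(BJ)/def2-SVP in the gas phase that comes to -64.6 kcal/mol.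

And how high is the climb to the saddle point? In the calculation, on the geometries optimised at B3LYP-D3(BJ)/def2-SVP, the saddle point's and those of the minima on both sides, the barrier in electronic energy above the minimum at the reactant end of the path in the gas phase comes to 34.4 kcal/mol at B3LYP-D3(BJ)/def2-SVP, 36.6 kcal/mol at M06-2X/def2-TZVP and 35.5 kcal/mol at ωB97M-V/def2-TZVP. The blind forecast of 31.0 kcal/mol for the barrier in electronic energy above the minimum at the reactant end of the path at ωB97M-V/def2-TZVP//B3LYP-D3(BJ)/def2-SVP in the gas phase came out 4.5 kcal/mol too low.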